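The case under discussion is drawn as `CC[N+:1](=[CH2:6])[O-:9].FC(F)(F)[N:3]=[CH2:7]>>CC[N:1]1[CH2:6][CH2:7][N:3](C(F)(F)F)[O:9]1`. On the left stands the nitrone `[CH2:6]=[N+:1]([O-:9])CC`, whose middle atom N1 carries the ethyl group and a formal positive charge. N1 is double-bonded to the methylene end C6 and single-bonded to O9, which carries a formal negative charge. Its partner is the imine `[CH2:7]=[N:3]C(F)(F)F`, in which the trifluoromethyl group sits directly on N3 and the other end of the double bond is the methylene carbon C7. Neither C6 nor C7 bears any substituent beyond its hydrogens.

Two new bonds are needed, C6-C7 and O9-N3. C6-N1 drops to a single bond, and C7-N3 drops to a single bond. The product `CCN1CCN(C(F)(F)F)O1` is a five-membered ring, in which the oxygen is bonded to both nitrogens and the two methylene groups are joined to each other.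

As drawn, from left to right, this step is a 1,3-dipolar cycloaddition of a nitrone to an imine. This way round is computed here as a rival to the other one; whether partners of these two kinds take it in an experiment is not said here.

The saddle point taken up here is the exo one. How high does it lie, and above what? Does the number stay the same when the starting point of the count changes? What happens to it when the level of theory is changed, and what when a continuum medium is added?

What follows is electronic energy at ωB97M-V/def2-TZVP on geometries from B3LYP-D3(BJ)/def2-SVP in the gas phase wherever nothing else is named, with each barrier counted from the separated molecules. For the exo saddle point, the calculation gives a barrier of 13.3 kcal/mol in electronic energy above the separated molecules at ωB97M-V/def2-TZVP//B3LYP-D3(BJ)/def2-SVP in the gas phase.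

The separated molecules are one possible starting point. The two partners also form a complex, and that minimum offers a second one. From the complex, the same saddle point carries a barrier of 20.7 kcal/mol in electronic energy above the complex of the two partners at ωB97M-V/def2-TZVP//B3LYP-D3(BJ)/def2-SVP in the gas phase.

The distance between the two zeros can also be stated for the level at which the structures were optimised. Counted from the complex of the two partners the barrier in electronic energy at B3LYP-D3(BJ)/def2-SVP in the gas phase is 10.3 kcal/mol higher than counted from the separated molecules. One caution: in a basis of this size each partner borrows the other's basis functions once the two are close, which lowers the complex and the transition state by a few kcal/mol against the separated molecules (basis-set superposition).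

The next question concerns the level of theory. Side by side, the barrier in electronic energy above the separated molecules in the gas phase, always with the saddle point and the minima on both sides as optimised at B3LYP-D3(BJ)/def2-SVP, comes to 6.8 kcal/mol at B3LYP-D3(BJ)/def2-SVP, 11.7 kcal/mol at M06-2X/6-311+G(d,p), 11.7 kcal/mol at ωB97X-D/6-311+G(d,p), 8.4 kcal/mol at ωB97X-D/def2-SVP and 13.3 kcal/mol at ωB97M-V/def2-TZVP. Set against the geometry's own level, going from B3LYP-D3(BJ)/def2-SVP to M06-2X/6-311+G(d,p)//B3LYP-D3(BJ)/def2-SVP, in electronic energy in the gas phase, raises the barrier, counted from the separated molecules, by 4.9 kcal/mol. Likewise, going from B3LYP-D3(BJ)/def2-SVP to ωB97X-D/6-311+G(d,p)//B3LYP-D3(BJ)/def2-SVP, in electronic energy in the gas phase, raises the barrier, counted from the separated molecules, by 4.9 kcal/mol. In the remaining comparison, going from B3LYP-D3(BJ)/def2-SVP to ωB97X-D/def2-SVP//B3LYP-D3(BJ)/def2-SVP, in electronic energy in the gas phase, raises the barrier, counted from the separated molecules, by 1.6 kcal/mol.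

The continuum media come last, with two models and two solvents. Going from the gas phase to a conductor-like polarizable continuum model of toluene at B3LYP-D3(BJ)/def2-SVP, in electronic energy, moves the barrier, counted from the separated molecules, by 0.2 kcal/mol, which counts as about the same. Next, going from the gas phase to the SMD (solvation model based on density) continuum model of toluene at B3LYP-D3(BJ)/def2-SVP, in electronic energy, lowers the barrier, counted from the separated molecules, by 1.5 kcal/mol. For the polar end of the pair, going from the gas phase to a conductor-like polarizable continuum model of acetonitrile at B3LYP-D3(BJ)/def2-SVP, in electronic energy, moves the barrier, counted from the separated molecules, by 0.5 kcal/mol, which counts as about the same. Finally, going from the gas phase to the SMD (solvation model based on density) continuum model of acetonitrile at B3LYP-D3(BJ)/def2-SVP, in electronic energy, lowers the barrier, counted from the separated molecules, by 2.9 kcal/mol.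

The path leads on to the ring. The step ends with a reaction energy in electronic energy between the minima at the two ends of the path at B3LYP-D3(BJ)/def2-SVP in the gas phase that comes to 10.3 kcal/mol. It also has a reaction energy in electronic energy between the minima at the two ends of the path at ωB97M-V/def2-TZVP//B3LYP-D3(BJ)/def2-SVP in the gas phase that comes to 5.3 kcal/mol.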